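What separates the four cycloaddition paths that lead from `CC(=O)Nc1ccco1` and `C=CC(N)=O` to their products, and what goes with the height of each barrier?

The answer starts from the structures as drawn. In the ring of `CC(=O)N[c:6]1o[cH:3][cH:8][cH:1]1`, C6 carries the acetamido nitrogen and is bonded to the ring oxygen and to C1. C3, also next to the ring oxygen, carries hydrogen alone, and C1 and C8 complete the five-membered ring. In `NC(=O)[CH:7]=[CH2:4]`, C7 carries the amide group and C4 is the methylene end of the double bond. The reacting ends of the ring are C6 and C3, and those of its partner are C4 and C7.

The fork lies in which end meets which. On the meta paths C6-C4 and C3-C7 form, as the exo meta path shows: `CC(=O)N[c:6]1o[cH:3][cH:8][cH:1]1.NC(=O)[CH:7]=[CH2:4]>>CC(=O)N[C@:6]12O[C@H:3]([CH:8]=[CH:1]1)[C@@H:7](C(N)=O)[CH2:4]2`. On the ortho paths C6-C7 and C3-C4 form, as the exo ortho path shows: `CC(=O)N[c:6]1o[cH:3][cH:8][cH:1]1.NC(=O)[CH:7]=[CH2:4]>>CC(=O)N[C@:6]12O[C@H:3]([CH:8]=[CH:1]1)[CH2:4][C@H:7]2C(N)=O`. On all four paths, C1-C8 rises to a double bond, C6-C1 drops to a single bond, C8-C3 drops to a single bond and C4-C7 drops to a single bond. The ring oxygen stays bonded to C3 and C6 throughout. At the transition state the reacting atoms form a ring of six atoms on every path, and the amide carbonyl group on C7 is s-cis to the C4-C7 double bond on every path. Each set of new bonds comes under two names: exo meta and endo meta make one set, exo ortho and endo ortho the other.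

The forecaster reasoned that the acetamido nitrogen would push electron density to C3, and that C4 would be the electrophilic end of the partner. It reasoned that joining C3 to C4 would give the best polarity match, and that the meta paths would lose it. The forecaster expected that both ortho paths would lie below both meta paths. It thought that the endo approach would gain contacts with the amide, and that endo would lie below exo in each pair. The forecaster expected that endo ortho would have both advantages, and that exo meta would have neither.

Barriers are counted from the separated molecules; unless something else is named they are given in electronic energy, in the gas phase, at ωB97M-V/def2-TZVP//B3LYP-D3(BJ)/def2-SVP. The blind forecast that the barriers would rise in the order the endo ortho path, the exo ortho path, the endo meta path and the exo meta path does not hold: in rising order of the barrier in electronic energy above the separated molecules at ωB97M-V/def2-TZVP//B3LYP-D3(BJ)/def2-SVP in the gas phase: the exo ortho path, 12.3 kcal/mol; the endo ortho path, 17.3 kcal/mol; the endo meta path, 18.4 kcal/mol; the exo meta path, 19.5 kcal/mol.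

Between the two ortho paths, the exo ortho path is favoured over the endo ortho path, of the paths computed. As for the gap, the barrier in electronic energy above the separated molecules at ωB97M-V/def2-TZVP//B3LYP-D3(BJ)/def2-SVP in the gas phase of the exo ortho path lies 5.0 kcal/mol below that of the endo ortho path.

Each path ends in its own bridged product. In rising order of the reaction energy in electronic energy between the separate, relaxed molecules of the two sides at ωB97M-V/def2-TZVP//B3LYP-D3(BJ)/def2-SVP in the gas phase: the exo ortho path, -19.7 kcal/mol, and the exo meta path, -19.6 kcal/mol, and the endo ortho path, -19.5 kcal/mol, about the same; the endo meta path, -16.6 kcal/mol.

The transition states come next. By bond order is meant the Wiberg bond order in the IAO basis, by charge the IAO charge, at B3LYP-D3(BJ)/def2-SVP. How far have the two new bonds come on each path? On average the two forming bonds stand at 46% of their change in bond order at the transition state of the exo meta path, and the transition state of the exo meta path is central. For comparison, on average the two forming bonds stand at 40% of their change in bond order at the transition state of the exo ortho path, and the transition state of the exo ortho path is early. Next, on average the two forming bonds stand at 41% of their change in bond order at the transition state of the endo ortho path, and the transition state of the endo ortho path is central. Finally, on average the two forming bonds stand at 44% of their change in bond order at the transition state of the endo meta path, and the transition state of the endo meta path is central.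

How evenly do the two new bonds form? In rising order of the synchronicity at the transition state: the exo ortho path, 0.46, and the endo ortho path, 0.48, about the same; the endo meta path, 0.85; the exo meta path, 0.93. Within the ortho pair the two new bonds can be told apart: at the transition state of the exo ortho path, C3-C4 is further along than C6-C7, and at the transition state of the endo ortho path, C3-C4 is further along than C6-C7.

Now the charge on C6, the ring carbon that bears the acetamido nitrogen. The exo paths have C6 with a charge of 0.29 e at the transition state of the exo meta path and C6 with a charge of 0.33 e at the transition state of the exo ortho path. The endo paths have C6 with a charge of 0.31 e at the transition state of the endo ortho path and C6 with a charge of 0.28 e at the transition state of the endo meta path.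

Does the charge on C6 at the transition state go along with the barrier here?

Among the four paths, in every pair that differs in both, the lower barrier in electronic energy above the separated molecules at ωB97M-V/def2-TZVP//B3LYP-D3(BJ)/def2-SVP in the gas phase goes with the more positive charge on C6 at the transition state; in three further pairs the barrier differs though that charge does not.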